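`C[C:7](C)=[CH2:3].C=[C:1]=[C:6](C)[CH2:8]O`

Two methyl groups sit on C7 of the alkene and one methyl group on C6 of the allene, next to the carbon C8 with its hydroxyl group, in the reaction as drawn: `C[C:7](C)=[CH2:3].C=[C:1]=[C:6](C)[CH2:8]O>>C=[C:1](/[C:6](C)=[CH:8]\O)[C:7](C)(C)[CH3:3]`. In this step a carbon-carbon bond forms, a carbon-hydrogen bond forms, a carbon-hydrogen bond breaks, a carbon-carbon single bond becomes a double bond and two carbon-carbon double bonds become single bonds; the steps of its class, steps that start from two molecules, taken from a public data set and computed anew, all share this pattern of bonds between the same elements. The class takes in which changing bonds share an atom and leaves out all else in a structure; in size the members go up to 10 non-hydrogen atoms.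

Isobutene, `[CH2:3]=[C:7](C)C`, has a double bond between C7 and C3, with C7 carrying both methyl groups and C3 a methylene end with two hydrogens. The allene `C=[C:1]=[C:6](C)[CH2:8]O` is also an alcohol. C1 is its central carbon, double-bonded on one side to a terminal methylene and on the other to C6. Besides C1, C6 carries the methyl group and C8. C8 is a methylene carbon carrying the hydroxyl group and two hydrogens, one of them named H8.

H8 passes from one carbon to another: C8-H8 breaks and C3-H8 forms. C7-C1 forms, and this new bond joins the methyl-bearing carbon of the alkene to the central carbon of the allene. C7-C3 drops to a single bond, C1-C6 drops to a single bond, and C6-C8 rises to a double bond. At the saddle point the reacting atoms form a ring of six atoms: C1, C6, C8, H8, C3 and C7. The product, `C=[C:1](/[C:6](C)=[CH:8]\O)[C:7](C)(C)[CH3:3]`, is new in its tert-butyl group on C1, with C3 now a methyl group on C7, and in its enol, with the hydroxyl group on C8.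

Barriers from the separated molecules, in electronic energy, in the gas phase, on geometries optimised at B3LYP-D3(BJ)/def2-SVP. 41.2 kcal/mol at B3LYP/def2-SVP, 31.3 kcal/mol at B3LYP-D3(BJ)/def2-SVP: this step's barrier moves by -9.9 kcal/mol between the two. Eight of ten of the 41 steps of its class computed alike show a move between -9.9 kcal/mol and -6.2 kcal/mol, with a median of -7.9 kcal/mol: this step lies at the lower edge of that span. For a next step computed alike expect the barrier at B3LYP-D3(BJ)/def2-SVP within 2.0 kcal/mol of its barrier at B3LYP/def2-SVP plus the class's median: of the steps counted, eight of ten or more bear that out. Two distances for this step: 9.9 kcal/mol between its barriers at B3LYP/def2-SVP and at B3LYP-D3(BJ)/def2-SVP as they stand, 2.0 kcal/mol once the median is added (33.3 kcal/mol): the latter is within the allowance. This step is one of the 41 steps counted.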